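`C/[C:1](=[CH:4]/[C:3](C(F)(F)F)=[O:9])[O:6][C:7](=O)c1ccccc1F>>C[C:1](/[CH:4]=[C:3](/C(F)(F)F)[O:9][C:7](=O)c1ccccc1F)=[O:6]`

`C/[C:1](=[CH:4]/[C:3](C(F)(F)F)=[O:9])[O:6][C:7](=O)c1cccc(Cl)c1>>C[C:1](/[CH:4]=[C:3](/C(F)(F)F)[O:9][C:7](=O)c1cccc(Cl)c1)=[O:6]`

As drawn, from left to right, either reaction is a 1,5-shift of an acyl group between the two oxygens of an enol ester of a 1,3-dicarbonyl compound.

Common to the 2-fluorophenyl member and the 3-chlorophenyl member is the enol part of the molecule. C1 carries a methyl group and O6 and is double-bonded to C4, a carbon with one hydrogen. C4 is joined to C3, and C3 carries a trifluoromethyl group and the carbonyl oxygen O9. O6 is joined to C7, the carbonyl carbon of the aroyl group. In both reactions O9-C7 forms and O6-C7 breaks, so the acyl group is transferred from O6 to O9. In the same step, C1-O6 rises to a double bond, C3-C4 rises to a double bond, O9-C3 drops to a single bond and C4-C1 drops to a single bond. The one group that is changed is the aryl ring on C7. This ring is bonded directly to C7, the atom at which one bond forms and one breaks. In the 2-fluorophenyl member the fluorine stands on the ring carbon next to the one bonded to C7. In the 3-chlorophenyl member the chlorine stands on a ring carbon separated from that carbon by one ring carbon. Each product is again an enol ester: C1 and O6 now form the carbonyl group of a methyl ketone, and O9 links C3, which keeps its trifluoromethyl group, to the aroyl group.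

Which barrier is the lower is said only for gaps over 1.0 kcal/mol; for either member a barrier is the height above the reactant at its lowest located minimum; the kind of energy and the level stay the same throughout: electronic energy, at B3LYP-D3(BJ)/def2-SVP; no structure is optimised anew in the solvent model: the geometries are the gas-phase ones.

In the gas phase one finds a barrier of 13.8 kcal/mol for the 2-fluorophenyl member and of 15.8 kcal/mol for the 3-chlorophenyl member: the 2-fluorophenyl member has the lower one, by 2.0 kcal/mol.

In a conductor-like polarizable continuum model of toluene, the 2-fluorophenyl member has a barrier of 14.3 kcal/mol and the 3-chlorophenyl member one of 16.3 kcal/mol: the two lie 2.0 kcal/mol apart, and the 2-fluorophenyl member has the lower barrier.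

Going from the gas phase to the conductor-like model of toluene, the barrier of the 2-fluorophenyl member moves by +0.5 kcal/mol, that of the 3-chlorophenyl member by +0.5 kcal/mol; the gap, the 3-chlorophenyl member's barrier less the 2-fluorophenyl member's, stays at +2.0 kcal/mol: no move, to the tenth.

With 311 pairs of 235 reactions of this class counted, a barrier's move has a median size of 0.3 kcal/mol, a gap's move one of 0.2 kcal/mol, and eight of ten gaps move by no more than 0.5 kcal/mol; among the 175 pairs with a called gap in the gas phase the order is the same in the conductor-like model of toluene for 158, the other way round for none and too close to call for 17; the count holds this pair too.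

When a further pair of the class is taken up, the gap in the conductor-like model of toluene is estimated as the gap in the gas phase, plus or minus 0.5 kcal/mol in eight cases of ten; a single barrier moves further, though by less than twice as much: 0.3 kcal/mol in the median against 0.2 kcal/mol; what is counted is how the change of medium carries through a pair, not the error of the continuum model.

With 0.0 kcal/mol, the move of this pair's gap lies within the 0.5 kcal/mol that eight of ten keep; the order of the two holds, with the 2-fluorophenyl member the lower in the gas phase as in the conductor-like model of toluene.

How often such an estimate holds was counted on some computed cases of the class; for further cases it may hold less often.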